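The ring of reacting atoms at the saddle point of `[CH:9]#[N+:4][NH-:2].C1CC1[C:7]#[CH:8]>>C1CC1[c:7]1[nH:2][n:4][cH:9][cH:8]1` has five members: C9, N4, N2, C7 and C8. As drawn, from left to right, this step is a 1,3-dipolar cycloaddition of a nitrile imine to an alkyne. Three of these five atoms come from the nitrile imine `[CH:9]#[N+:4][NH-:2]` and two from the alkyne `C1CC1[C:7]#[CH:8]`. The nitrile imine is a chain of three heavy atoms. C9 carries one hydrogen and is joined to N4 by a triple bond. N4 carries the formal positive charge and no hydrogen, and a single bond joins it to N2. N2 carries the formal negative charge and one hydrogen. The chain carries no substituent beyond these two hydrogens. In the alkyne, a triple bond joins C7 and C8. C8 is the terminal carbon and carries one hydrogen, while C7 carries a cyclopropyl group, a saturated ring of three carbons. That ring lies outside the set of reacting atoms, and C7 is its point of attachment. Two new bonds link the molecules. C9-C8 forms between the carbon end of the nitrile imine and the terminal alkyne carbon. N2-C7 forms between the nitrogen end of the nitrile imine and the substituted alkyne carbon. As drawn, C9-N4 and C8-C7 are triple bonds in the reactants and ring bonds in the product, and N4-N2 is a single bond in the nitrile imine and a ring bond in the product. No bond to hydrogen forms or breaks in the drawn equation. The product `C1CC1[c:7]1[nH:2][n:4][cH:9][cH:8]1` is a neutral pyrazole, whose new five-membered ring holds three carbons and two nitrogens; the cyclopropyl group stands on C7, and N2 bears the ring's one nitrogen-bound hydrogen. Both barriers count from the separated molecules, at B3LYP-D3(BJ)/def2-SVP in the gas phase, with geometries and harmonic frequencies of that level; in this class two molecules meet at the saddle point. Vibrations keep half a quantum each even at absolute zero: the zero-point energy; its change on the way to the saddle point goes into the barrier. A correction of +0.9 kcal/mol leads from 6.9 kcal/mol in electronic energy to 7.8 kcal/mol with zero-point energy. In the 108 reactions counted for this class the median correction is +0.8 kcal/mol, four in five from +0.5 kcal/mol to +1.1 kcal/mol. What to try on a further reaction of the class: add 0.8 kcal/mol, allow a margin of 0.3 kcal/mol; at least four cases in five stayed inside that. This reaction's own sum, 7.7 kcal/mol, misses the computed 7.8 kcal/mol by 0.1 kcal/mol: inside the margin.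

How often such an estimate holds was counted on some computed cases of the class; for further cases it may hold less often.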